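What does "the barrier" mean for the addition of acetylene, `[CH:6]#[CH:7]`, to `[S-:5][N+:4]#[C:3]c1ccccc1`, and how high is it?

In `[S-:5][N+:4]#[C:3]c1ccccc1`, C3 carries the phenyl ring and stands next to N4, which bears the formal positive charge. S5 sits at the end of the chain and bears the formal negative charge. C6 and C7 of acetylene carry one hydrogen each and no other group. The new bonds are C3-C6 and S5-C7. The product `c1ccc(-c2ccsn2)cc1` is a five-membered ring bearing a phenyl ring.

The forecaster reasoned that the phenyl group should stabilise the dipole by conjugation and so raise the barrier. The soft sulfur end should interact well with the alkyne, while neither frontier interaction of acetylene should be especially strong. The forecaster concluded that the barrier should lie in the usual range for such a dipole and an unactivated alkyne. The forecaster argued that two pi bonds should give way to two sigma bonds. The aromatic product ring should bring extra stabilisation, and the weakly bound dipole should start at high energy. The forecaster judged that the reaction energy should be strongly negative.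

Now for the numbers: barriers are counted from the separated molecules; unless something else is named they are given in electronic energy, in the gas phase, at ωB97M-V/def2-TZVP//B3LYP-D3(BJ)/def2-SVP. The calculation places the saddle point at a barrier of 10.3 kcal/mol in electronic energy above the separated molecules at ωB97M-V/def2-TZVP//B3LYP-D3(BJ)/def2-SVP in the gas phase. Concerning the barrier, the blind forecast of 17.0 kcal/mol for the barrier in electronic energy above the separated molecules at ωB97M-V/def2-TZVP//B3LYP-D3(BJ)/def2-SVP in the gas phase was 6.7 kcal/mol too high. The whole step, from reactants to product, carries a reaction energy in electronic energy between the separate, relaxed molecules of the two sides at ωB97M-V/def2-TZVP//B3LYP-D3(BJ)/def2-SVP in the gas phase that comes to -88.1 kcal/mol. The blind forecast of -72.0 kcal/mol for the reaction energy in electronic energy between the separate, relaxed molecules of the two sides at ωB97M-V/def2-TZVP//B3LYP-D3(BJ)/def2-SVP in the gas phase was 16.1 kcal/mol too high.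

The same saddle point can be quoted in other kinds of energy. Next in line stands a barrier of 11.0 kcal/mol in electronic energy with zero-point energy above the separated molecules at ωB97M-V/def2-TZVP//B3LYP-D3(BJ)/def2-SVP in the gas phase. Then comes a barrier of 10.3 kcal/mol in enthalpy above the separated molecules at ωB97M-V/def2-TZVP//B3LYP-D3(BJ)/def2-SVP in the gas phase. The step to free energy brings a barrier of 20.4 kcal/mol in free energy (harmonic, 1 atm) above the separated molecules at ωB97M-V/def2-TZVP//B3LYP-D3(BJ)/def2-SVP in the gas phase. The treatment of the low modes gives a barrier of 20.7 kcal/mol in free energy (low modes after Grimme, 1 atm) above the separated molecules at ωB97M-V/def2-TZVP//B3LYP-D3(BJ)/def2-SVP in the gas phase.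

The standard state of a free energy for dissolved molecules is a fixed concentration of each species, in place of the fixed pressure of a gas. On that footing the harmonic treatment gives a barrier of 18.5 kcal/mol in free energy (harmonic, 1 M) above the separated molecules at ωB97M-V/def2-TZVP//B3LYP-D3(BJ)/def2-SVP in the gas phase. The low-mode treatment gives a barrier of 18.8 kcal/mol in free energy (low modes after Grimme, 1 M) above the separated molecules at ωB97M-V/def2-TZVP//B3LYP-D3(BJ)/def2-SVP in the gas phase.

The count has a second starting point as well. From there the calculation has a barrier of 15.3 kcal/mol in electronic energy above the complex of the two partners at ωB97M-V/def2-TZVP//B3LYP-D3(BJ)/def2-SVP in the gas phase. The free-energy count with the low-mode treatment comes to a barrier of 16.8 kcal/mol in free energy (low modes after Grimme, 1 M) above the complex of the two partners at ωB97M-V/def2-TZVP//B3LYP-D3(BJ)/def2-SVP in the gas phase. Counted from the complex of the two partners the barrier in electronic energy at B3LYP-D3(BJ)/def2-SVP in the gas phase is 6.2 kcal/mol higher than counted from the separated molecules. The depth of the complex is no sharp number here: in a double-zeta basis close partners borrow each other's basis functions, and that lowers both the complex and the transition state by a few kcal/mol against the separated molecules.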